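The step `CC(N)(O[CH2:5]C)[C:3](O)=[O:2]>>CC1(N)O[CH:5](C)[C:3]1(O)[OH:2]` has its reacting atoms in two groups that stand on one carbon of `CCOC(C)(N)C(=O)O`: an ethoxy group and a carboxylic acid group. Its class: steps of two public data sets, computed anew, in which bonds between the same elements form, break and change their order in the same pattern.

The reactant is an alpha-amino acid whose alpha carbon is quaternary: it bears the amino group, a methyl group, the ether oxygen of the ethoxy group and the carboxyl carbon. That carboxyl carbon is C3, which carries the doubly bonded oxygen O2 and a hydroxyl group. C5 is the methylene carbon of the ethoxy group. It is bonded to the ether oxygen, to the terminal methyl group and to two hydrogens, one of which is H5. As drawn, the chain from C5 to C3 runs through two atoms, the ether oxygen and the quaternary carbon, so a bond between these two carbons closes a ring.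

Four bonds change in the same step. The C5-H5 bond breaks and the O2-H5 bond forms, which carries H5 from carbon to oxygen. The C5-C3 bond forms, joining the two carbons, and C3-O2 drops to a single bond. At the saddle point, C5, C3, O2 and H5 form a ring of four atoms.

The product `C[CH:5]1OC(C)(N)[C:3]1(O)[OH:2]` is an isomer of the reactant, and what is new in it is a four-membered ring of three carbons and one oxygen. In this ring C3 bears two hydroxyl groups, one of them the O2-H5 group, and C5 keeps its methyl group and one hydrogen.

Both barriers are electronic energies in the gas phase, counted from the minimum at the reactant end of the path, on geometries from B3LYP-D3(BJ)/def2-SVP. This step's barrier is 88.8 kcal/mol at B3LYP/def2-SVP and 88.1 kcal/mol at B3LYP-D3(BJ)/def2-SVP: it moves by -0.7 kcal/mol. Eight of ten of the 95 steps of its class computed alike show a move between -1.4 kcal/mol and 0.0 kcal/mol, with a median of -0.5 kcal/mol: this step lies inside that span. A small median move, -0.5 kcal/mol: what counts on a next step of this class computed alike is the allowance, 0.9 kcal/mol around the barrier at B3LYP/def2-SVP with the median added: it held in eight of ten or more of these steps. On this step itself 88.8 kcal/mol with the median added gives 88.3 kcal/mol, 0.2 kcal/mol from the 88.1 kcal/mol at B3LYP-D3(BJ)/def2-SVP: within that allowance; taken as it is, the barrier at B3LYP/def2-SVP misses that at B3LYP-D3(BJ)/def2-SVP by 0.7 kcal/mol; this step is itself among the 95 steps counted.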